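What sits on the reacting atoms? The drawn step is `[CH2:5]=[O+:2][O-:6].Fc1ccccc1C[OH:8]>>Fc1ccccc1C[O:8][CH2:5][O:2][OH:6]`. C5 carries two hydrogens and a double bond to O2, and O2, with its formal positive charge, is joined to O6, which bears the formal negative charge. O8 is a hydroxyl oxygen on a methylene group, and that methylene stands on a benzene ring with fluorine on the neighbouring ring carbon. H8 is the hydroxyl hydrogen.

As drawn, from left to right, this step is a gas-phase addition of the O-H bond of a single water or alcohol molecule across a carbonyl oxide.

Partner A is `[CH2:5]=[O+:2][O-:6]`, which bears O2, C5 and O6, and partner B is `[OH:8]Cc1ccccc1F`, which bears H8 and O8.

What has to change? C5-O8 forms, O6-H8 forms and O8-H8 breaks, so two bonds form and one breaks. C5-O2 drops to a single bond. A yardstick is needed for the progress of these bonds: by bond order is meant the Wiberg bond order in the IAO basis, by charge the IAO charge, at B3LYP-D3(BJ)/def2-SVP.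

What might one expect from the structures alone? The forecaster reasoned that C5 would be strongly electrophilic and that O6 would be strongly basic. It reasoned that O8 would attack C5 and that H8 would pass to O6. The forecaster thought the complex would already aim the hydroxyl hydrogen at O6. The forecaster assumed that the attack on C5 would demand a small electronic reorganization. The fluorophenyl ring should have a small effect on O8, since the methylene spacer would block conjugation. The forecaster concluded that the barrier above the complex should be easy to cross. The forecaster expected O8-H8 to be only modestly stretched, since negative charge building on O6 should drive the proton relay. It expected C5-O8 to be long beside its final single bond and clearly engaged. The forecaster judged that C5-O8 would have advanced further than O8-H8 at the transition state.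

What does the saddle point look like? Its optimised structure has C5-O8 at 2.02 Å and O6-H8 at 1.49 Å and O8-H8 at 1.06 Å at the transition state. On the forming carbon-oxygen distance, the forecast of 1.90 Å for C5-O8 is 0.12 Å shorter than the calculated value and counts as a hit. The forecast of 1.02 Å for O8-H8 is 0.04 Å shorter than the calculated value and counts as a hit.

What is each distance to be measured against? The ends of the path supply the scale, with O8-H8 at 0.99 Å at the reactant end of the path, C5-O8 at 1.40 Å at the product end of the path and O6-H8 at 0.97 Å.

Distances are one measure; how far has each bond come in bond order? C5-O8 stands at 32% of its change in bond order at the transition state, while O6-H8 stands at 19% of its change in bond order. O8-H8 stands at 18% of its change in bond order, and O6-H8 and O8-H8 are about equally far along at the transition state. The blind forecast that C5-O8 would be further along than O8-H8 at the transition state has the numbers leaning in its favour: the bond orders put C5-O8 ahead, though the lead is not wide enough on every measure for a firm call.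

Where between reactant and product does the saddle point lie? The three forming and breaking bonds have made 23% of their change in bond order on average at the transition state, and this is an early transition state. Does the change come in separate pieces? Along the path the bonds change in one stage, with a synchronicity of 0.80 at the transition state.

Which pairing of frontier orbitals lies closer in energy? The gap from the HOMO of partner A to the LUMO of partner B at B3LYP-D3(BJ)/def2-SVP, 6.0 eV, is larger than the gap from the HOMO of partner B to the LUMO of partner A at B3LYP-D3(BJ)/def2-SVP, 4.3 eV.

Energies need a stated footing: the level is ωB97M-V/def2-TZVP//B3LYP-D3(BJ)/def2-SVP in the gas phase and the energies are given in electronic energy, unless something else is named; a barrier is counted from the complex of the two partners. Bending costs energy, so what does each partner pay to reach its shape at the saddle point? The electronic distortion energy of partner A at B3LYP-D3(BJ)/def2-SVP in the gas phase, 13.0 kcal/mol, is larger than that of partner B, 6.9 kcal/mol. Set against that stands an electronic interaction energy of -28.0 kcal/mol between the two distorted partners at the transition state at B3LYP-D3(BJ)/def2-SVP in the gas phase.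

How high is the climb, then? The calculation gives a barrier in electronic energy above the complex of the two partners at ωB97M-V/def2-TZVP//B3LYP-D3(BJ)/def2-SVP in the gas phase that comes to 7.0 kcal/mol. The blind forecast of 5.0 kcal/mol for the barrier in electronic energy above the complex of the two partners at ωB97M-V/def2-TZVP//B3LYP-D3(BJ)/def2-SVP in the gas phase lies 2.0 kcal/mol under the calculated value and counts as a hit.

Where does the step end? The path closes with a reaction energy in electronic energy between the minima at the two ends of the path at ωB97M-V/def2-TZVP//B3LYP-D3(BJ)/def2-SVP in the gas phase that comes to -42.2 kcal/mol.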